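From `[CH2:5]=[N+:4]=[N-:7].C/[N:1]=[CH:2]/CC(F)(F)F>>C[N:1]1[N:7]=[N:4][CH2:5][C@@H:2]1CC(F)(F)F` the bonds to be made are C5-C2 and N7-N1, and no bond breaks. As drawn, from left to right, this step is a 1,3-dipolar cycloaddition of a diazo compound to an imine. The diazo compound is diazomethane, a chain of three heavy atoms: the methylene carbon C5, which carries two hydrogens, the central nitrogen N4 with a formal positive charge, and the terminal nitrogen N7 with a formal negative charge. The imine carries its double bond between C2 and N1. On N1 stands a methyl group; on C2 stand one hydrogen and a trifluoroethyl side chain, whose methylene group links C2 to the carbon that bears the three fluorines. The methyl group and the side chain are drawn on opposite sides of the C2-N1 double bond. No bond of either substituent appears among those that change. The two ends of the diazo chain are the atoms that find new partners: the carbon end C5 bonds to the imine carbon C2, and the nitrogen end N7 bonds to the imine nitrogen N1. C5-N4 drops to a single bond, and C2-N1 drops to a single bond. N4-N7 is drawn as a double bond on both sides of the arrow. The new C5-C2 and N7-N1 bonds close a neutral five-membered ring, in which the formal charges on N4 and N7 are gone, N1 bears its methyl group, and C2, a stereocentre drawn in one configuration, bears its hydrogen and the side chain. On geometries from B3LYP-D3(BJ)/def2-SVP throughout: electronic energies in the gas phase, with barriers from the separated molecules. The barrier of this step: 21.2 kcal/mol at M06-2X/def2-TZVP; 19.7 kcal/mol at ωB97M-V/def2-TZVP; the move, -1.5 kcal/mol. Of its class 46 steps are computed alike: for them that move has a median of -1.7 kcal/mol, and eight of ten lie between -2.4 kcal/mol and -0.9 kcal/mol: this step lies inside that span. Add the class's median to a barrier at M06-2X/def2-TZVP: in eight of ten or more of these steps the sum lay within 0.8 kcal/mol of the barrier at ωB97M-V/def2-TZVP; on a next step of the class allow for as much. This step's own sum, 19.5 kcal/mol, misses its barrier at ωB97M-V/def2-TZVP by 0.2 kcal/mol: within the allowance; taken as it is, the barrier at M06-2X/def2-TZVP misses that at ωB97M-V/def2-TZVP by 1.5 kcal/mol; this step is one of the 46 steps counted.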